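`COc1ccccc1[S@@:7](=[O:5])[S:6][CH3:9]>>COc1ccccc1[S:7][OH:5].[S:6]=[CH2:9]`

`N#CC[S@:7]([S:6][CH3:9])=[O:5]>>[CH2:9]=[S:6].N#CC[S:7][OH:5]`

As drawn, from left to right, either reaction is a syn elimination of a thiosulfinate over five centres, giving a thiocarbonyl compound and a sulfenic acid.

Same in both reactions: the reacting core. Each reactant is a thiosulfinate with S7 double-bonded to O5 and singly bonded to S6, and S6 carries a methyl group, C9, with H9 as one of its three hydrogens. Bond changes, the same for both members: H9-O5 forms, H9-C9 breaks, S6-S7 breaks. As drawn, C9-S6 rises to a double bond and S7-O5 drops to a single bond. The reacting atoms H9, O5, S7, S6 and C9 form a ring of five atoms at the transition state. One thing differs: the group on S7, attached directly to an atom whose bond to S6 breaks, and standing outside that ring. In the 2-methoxyphenyl member it is a benzene ring joined to S7 through one ring carbon, with a methoxy group on the neighbouring ring carbon. In the cyanomethyl member it is a methylene carbon on S7 bearing a cyano group. Products for each member: thioformaldehyde, made of C9 and S6, and a sulfenic acid in which the group stays on S7 and S7 carries O5 with the former H9 on it.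

Every barrier below is an electronic energy in the gas phase; the zero of both barriers is the reactant at its lowest located minimum; no structure is optimised anew for either level: the geometries are those of B3LYP-D3(BJ)/def2-SVP; which barrier is the lower is said only for gaps over 1.0 kcal/mol.

The 2-methoxyphenyl member comes to a barrier of 16.9 kcal/mol at B3LYP/def2-SVP, the cyanomethyl member to one of 17.6 kcal/mol: 0.7 kcal/mol apart, and so too close to call.

At B3LYP-D3(BJ)/def2-SVP one finds a barrier of 17.6 kcal/mol for the 2-methoxyphenyl member and of 18.9 kcal/mol for the cyanomethyl member, a gap of 1.3 kcal/mol with the 2-methoxyphenyl member as the lower.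

Between B3LYP/def2-SVP and B3LYP-D3(BJ)/def2-SVP the two barriers move by +0.7 kcal/mol (the 2-methoxyphenyl member) and +1.3 kcal/mol (the cyanomethyl member); the gap between the two, counted as the cyanomethyl member's barrier less the 2-methoxyphenyl member's, changes from +0.7 kcal/mol to +1.3 kcal/mol, by 0.6 kcal/mol.

Over 64 counted pairs, made of 51 reactions of this class, 0.9 kcal/mol is the median size of a barrier's move and 0.6 kcal/mol that of a gap's; eight of ten gaps move by 1.0 kcal/mol or less; the order that is called at B3LYP/def2-SVP, in 27 pairs, stands at B3LYP-D3(BJ)/def2-SVP in 23, is turned round in none and is too close to call in 4; this pair is one of those counted.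

For a further pair of this class, the estimate of the gap at B3LYP-D3(BJ)/def2-SVP is the gap at B3LYP/def2-SVP, to within 1.0 kcal/mol in eight cases of ten; against a gap's 0.6 kcal/mol, a barrier's own median move is 0.9 kcal/mol: more, but not twice as much; none of these numbers says how accurate either level is.

Worked on this pair: a move of 0.6 kcal/mol, within the 1.0 kcal/mol that eight of ten keep; and an order that cannot be called at B3LYP/def2-SVP is called at B3LYP-D3(BJ)/def2-SVP: the lower barrier is the 2-methoxyphenyl member's.

How often such an estimate holds was counted on some computed cases of the class; for further cases it may hold less often.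

Oxidised sulfur needs a larger basis than def2-SVP. Outside that comparison, on the same geometries, the more reliable ωB97M-V/def2-TZVP gives barriers of 28.5 kcal/mol for the 2-methoxyphenyl member and 29.5 kcal/mol for the cyanomethyl member.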